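In `CO[C+]([CH:4]=[CH2:7])/[CH:9]=[CH:8]/C(F)(F)F>>COC1=[CH:9][C@H:8](C(F)(F)F)[CH2:7][CH+:4]1` the bonds to be made and broken can be named straight away: C7-C8 forms, C7-C4 and C9-C8 each drop to a single bond, and no bond breaks outright. The step drawn here, read from left to right, is a 4 pi electrocyclic ring closure of a pentadienyl cation.

The reactant is an open-chain cation of five carbons. Its middle carbon, which has no label, bears the formal positive charge and a methoxy group. Two arms leave that carbon. One is a vinyl arm: C4 carries one hydrogen and is double bonded to C7, a methylene end with two hydrogens. In the other arm, C9 carries one hydrogen and is double bonded to C8, which carries one hydrogen and the trifluoromethyl group. This second double bond is drawn trans, with the trifluoromethyl group and the methoxy-bearing carbon on opposite sides of it. The two ends of the chain that meet are C7 and C8: C7 has two hydrogens on it, and C8 has a hydrogen and the trifluoromethyl group. The methoxy group is attached to the same carbon on both sides of the reaction, and the trifluoromethyl group stays on C8.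

The product holds a ring of five carbons, closed by the new C7-C8 bond. C8 is now a stereocentre, drawn as one enantiomer, and C7 is a ring methylene. C9 has a double bond to the methoxy-bearing carbon, and C4, with its one hydrogen, now bears the formal positive charge.

Barriers from the reactant at its lowest located minimum, in electronic energy, in the gas phase, on geometries optimised at B3LYP-D3(BJ)/def2-SVP. From B3LYP/def2-SVP to B3LYP-D3(BJ)/def2-SVP this step's barrier goes from 23.3 kcal/mol to 21.7 kcal/mol: by -1.6 kcal/mol. Of its class 188 steps are computed alike: for them that move has a median of -1.3 kcal/mol, and eight of ten lie between -2.4 kcal/mol and -0.2 kcal/mol: this step lies inside that span. For a next step of this class computed alike: add the class's median to the barrier at B3LYP/def2-SVP and allow for 1.1 kcal/mol: in eight of ten or more of these steps the sum lay that near the barrier at B3LYP-D3(BJ)/def2-SVP. For this step too the sum came within the allowance: 22.0 kcal/mol, 0.3 kcal/mol from its barrier at B3LYP-D3(BJ)/def2-SVP; taken as it is, the barrier at B3LYP/def2-SVP misses that at B3LYP-D3(BJ)/def2-SVP by 1.6 kcal/mol; this step is itself among the 188 steps counted.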